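What changes, bond by bond, in the step `Br[C:8]#[N+:4][O-:1].C[C@H](Br)[CH:9]=[O:6]>>C[C@H](Br)[C@H:9]1[O:1][N:4]=[C:8](Br)[O:6]1`, and how high is its barrier?

Two bonds have to form, C8-O6 and O1-C9, and no bond has to break outright. O6-C9 drops to a single bond, and C8-N4, drawn triple in the reactant, is drawn double in the product. The step drawn here, read from left to right, is a 1,3-dipolar cycloaddition of a nitrile oxide to a carbonyl group. Partner A is `[O-:1][N+:4]#[C:8]Br`, which bears O1, N4 and C8, and partner B is `C[C@H](Br)[CH:9]=[O:6]`, which bears O6 and C9. Bromine sits on C8, and C9 carries a hydrogen and the carbon that bears bromine and a methyl group. O1, N4, C8, O6 and C9 make up the five-membered ring of the product.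

Does the path stop at an intermediate between the two ring closures? The path runs in one stage. How far apart are the reacting atoms at the saddle point? The optimised structure has lengths of 1.97 Å for C8-O6 and 2.13 Å for O1-C9 at the transition state. Which of the two new bonds has come further? The charges are IAO charges and the bond orders are of Wiberg's kind, in the IAO basis, at B3LYP-D3(BJ)/def2-SVP. The saddle point carries a bond order of 0.30 for C8-O6 at the transition state and a bond order of 0.29 for O1-C9. Beside them stand a bond order of 2.09 for C8-N4 and a bond order of 1.57 for O6-C9. O1-C9 and C8-O6 are about equally far along at the transition state, and the two forming bonds have made 29% of their change in bond order on average at the transition state. Where does that put the saddle point between the two ends? This is an early transition state.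

Which partner gives electrons? Partner A has given up 0.06 e of charge at the transition state, and partner B has taken up 0.06 e of charge at the transition state.

What does it cost to bend each partner into shape? Energies are given in electronic energy at ωB97M-V/def2-TZVP//B3LYP-D3(BJ)/def2-SVP in the gas phase, unless something else is named, and a barrier is counted from the separated molecules. The electronic distortion energy of partner A at B3LYP-D3(BJ)/def2-SVP in the gas phase, 22.2 kcal/mol, is larger than that of partner B, 4.9 kcal/mol. Against that stands an electronic interaction energy of -19.8 kcal/mol between the two distorted partners at the transition state at B3LYP-D3(BJ)/def2-SVP in the gas phase. The 22.2 kcal/mol of electronic energy to distort partner A, the 4.9 kcal/mol of electronic energy to distort partner B and the electronic interaction energy of -19.8 kcal/mol between them add up to the barrier of 7.3 kcal/mol in electronic energy above the separated molecules at B3LYP-D3(BJ)/def2-SVP in the gas phase.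

How high is the barrier? The calculation gives a barrier in electronic energy above the separated molecules at ωB97M-V/def2-TZVP//B3LYP-D3(BJ)/def2-SVP in the gas phase that comes to 9.3 kcal/mol. Where does the step end? It closes with a reaction energy in electronic energy between the separate, relaxed molecules of the two sides at ωB97M-V/def2-TZVP//B3LYP-D3(BJ)/def2-SVP in the gas phase that comes to -45.9 kcal/mol.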